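`O=[c:3]1[o:7][c:5](-c2ccc(-c3ccccc3Cl)s2)[n:2][s:4]1`

A thiophene ring on C5 and a carbonyl oxygen on C3 are the groups at the reacting atoms of `O=[c:3]1[o:7][c:5](-c2ccc(-c3ccccc3Cl)s2)[n:2][s:4]1>>O=[C:3]=[O:7].Clc1ccccc1-c1ccc([C:5]#[N+:2][S-:4])s1`. As drawn, from left to right, this step is a loss of carbon dioxide from a 1,3,4-oxathiazol-2-one to a nitrile sulfide. The five-membered ring of the reactant runs C3, O7, C5, N2, S4 and back to C3. C3 carries the exocyclic carbonyl oxygen and is bonded to the ring atoms O7 and S4. C5 is bonded to O7 and N2, and it bears the thiophene through the carbon next to the thiophene sulfur. The other carbon next to that sulfur bears a chlorophenyl group, whose chlorine stands on the ring carbon adjacent to the link between the two rings. N2 and S4 carry no substituent, and each has two neighbours in the five-membered ring. The chlorophenyl group and the thiophene lie outside the bonds that change. Two bonds of the five-membered ring break: C5-O7 and S4-C3. These two breaks split the ring into two fragments, one holding C3, O7 and the carbonyl oxygen, the other holding C5, N2 and S4. C3-O7 rises to a double bond, so C3 now bears two double bonds to oxygen. C5-N2 is a triple bond in the second product, and the thiophene is the one other neighbour of C5. N2 bears a formal positive charge, and S4, now terminal, bears a formal negative charge. Both barriers are electronic energies in the gas phase, counted from the reactant at its lowest located minimum, on geometries from B3LYP-D3(BJ)/def2-SVP. 34.0 kcal/mol at B3LYP-D3(BJ)/def2-SVP, 42.4 kcal/mol at ωB97M-V/def2-TZVP: this step's barrier moves by +8.4 kcal/mol between the two. Of its class 97 steps are computed alike: for them that move has a median of +7.5 kcal/mol, and eight of ten lie between +6.5 kcal/mol and +8.0 kcal/mol: this step lies over the upper end of that span. In eight of ten or more of these steps the class's median, added to the barrier at B3LYP-D3(BJ)/def2-SVP, gave the barrier at ωB97M-V/def2-TZVP to within 1.0 kcal/mol: on a next step of the class computed alike allow for that much. This step's own sum, 41.5 kcal/mol, misses its barrier at ωB97M-V/def2-TZVP by 0.9 kcal/mol: within the allowance.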